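`CO[C:6]([O:2][CH2:7][C:1](c1ccco1)=[CH2:9])=[S:5]`

S5-C9 has to form and O2-C7 has to break in `CO[C:6]([O:2][CH2:7][C:1](c1ccco1)=[CH2:9])=[S:5]>>CO[C:6](=[O:2])[S:5][CH2:9][C:1](c1ccco1)=[CH2:7]`. Reading the left side as a synthetic chemist, C6 carries a methoxy group and holds S5 by a double bond and O2 by a single bond. From O2 the chain runs through the methylene C7 to C1, which bears the furan ring and the terminal methylene C9. S5 and C9 are the two ends of this chain, so a ring closes when they meet. The other bonds of that ring change as well: C6-O2 rises to a double bond, S5-C6 drops to a single bond, C7-C1 rises to a double bond and C1-C9 drops to a single bond. The furan ring stays as drawn on both sides. At the saddle point the reacting atoms form a ring of six atoms, in a chair. As drawn, from left to right, this step is a concerted [3,3] rearrangement of an O-allylic thiono compound to the S-allylic thiolo compound.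

How high is that saddle point? What happens to the figure when a different kind of energy is quoted, and when the count starts from a different point? The level is ωB97M-V/def2-TZVP//B3LYP-D3(BJ)/def2-SVP in the gas phase and the energies are given in electronic energy, unless something else is named; a barrier is counted from the reactant at its lowest located minimum. The bare electronic figure for this step is a barrier of 31.9 kcal/mol at ωB97M-V/def2-TZVP//B3LYP-D3(BJ)/def2-SVP in the gas phase, in electronic energy, above the reactant at its lowest located minimum. With vibrations brought in at their lowest level, the step has a barrier of 30.3 kcal/mol at ωB97M-V/def2-TZVP//B3LYP-D3(BJ)/def2-SVP in the gas phase, in electronic energy with zero-point energy, above the reactant at its lowest located minimum. The barrier, counted from the reactant at its lowest located minimum, falls by 1.6 kcal/mol when electronic energy with zero-point energy takes the place of electronic energy at B3LYP-D3(BJ)/def2-SVP in the gas phase.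

The enthalpy of activation is the heat that a mole of reactant must take up at constant pressure to reach the saddle point. For this step the calculation places a barrier of 30.1 kcal/mol at ωB97M-V/def2-TZVP//B3LYP-D3(BJ)/def2-SVP in the gas phase, in enthalpy, above the reactant at its lowest located minimum. The barrier, counted from the reactant at its lowest located minimum, falls by 1.8 kcal/mol when enthalpy takes the place of electronic energy at B3LYP-D3(BJ)/def2-SVP in the gas phase.

Free energy comes next, and here the saddle point carries a barrier of 30.9 kcal/mol at ωB97M-V/def2-TZVP//B3LYP-D3(BJ)/def2-SVP in the gas phase, in free energy (harmonic, 1 atm), above the reactant at its lowest located minimum. The barrier, counted from the reactant at its lowest located minimum, moves by 1.0 kcal/mol, which counts as about the same, when free energy (harmonic, 1 atm) takes the place of electronic energy at B3LYP-D3(BJ)/def2-SVP in the gas phase. What does the handling of the low modes do to that? Handled the other way, they give a barrier of 30.9 kcal/mol at ωB97M-V/def2-TZVP//B3LYP-D3(BJ)/def2-SVP in the gas phase, in free energy (low modes after Grimme, 1 atm), above the reactant at its lowest located minimum. And the standard state? Switching it as well, the step has a barrier of 30.9 kcal/mol at ωB97M-V/def2-TZVP//B3LYP-D3(BJ)/def2-SVP in the gas phase, in free energy (low modes after Grimme, 1 M), above the reactant at its lowest located minimum.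

From where is the climb counted? All of these figures start from the reactant at its lowest located minimum. The minimum at the reactant end of the path is a starting point of its own, and from it the step has a barrier of 28.2 kcal/mol at ωB97M-V/def2-TZVP//B3LYP-D3(BJ)/def2-SVP in the gas phase, in electronic energy, above the minimum at the reactant end of the path.

Where does the step lead? The path closes with a reaction energy of -15.2 kcal/mol at B3LYP-D3(BJ)/def2-SVP in the gas phase, in electronic energy, between the minima at the two ends of the path. The step ends with a reaction energy of -16.3 kcal/mol at ωB97M-V/def2-TZVP//B3LYP-D3(BJ)/def2-SVP in the gas phase, in electronic energy, between the minima at the two ends of the path.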